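The question is which molecules stand on each side of this step and which bonds between labelled atoms change.

In `Fc1cc(F)cc(-c2cc[n:6]cc2)c1.[CH2:3]1[O:7][O:2]1>>Fc1cc(F)cc(-c2cc[n+:6]([O-:7])cc2)c1.[CH2:3]=[O:2]`, N6 is the ring nitrogen of a pyridine and has two ring carbons as neighbours, each bearing one hydrogen, and an aryl group stands on the ring carbon para to N6; O7 and O2 are bonded to each other and to the methylene carbon C3 in a three-membered ring. As drawn, from left to right, this step is an oxidation of a pyridine at nitrogen to its N-oxide by a dioxirane.

The left side holds two molecules, and none of their atoms carries a formal charge. The biaryl `Fc1cc(F)cc(-c2ccncc2)c1` joins the pyridine, through that para carbon, to a phenyl ring with a fluorine on each of its two meta positions. The dioxirane `[CH2:3]1[O:7][O:2]1` has two hydrogens on C3, and every bond of its ring is drawn single.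

The right side also holds two molecules. In `[O-:7][n+:6]1ccc(-c2cc(F)cc(F)c2)cc1`, the oxide of the biaryl, N6 is bonded to O7, with a positive formal charge on N6 and a negative formal charge on O7. The second molecule, `[CH2:3]=[O:2]`, is formaldehyde, built from C3, O2 and the two hydrogens.

N6-O7 is the new bond. O7-O2 breaks and O7-C3 breaks, and O7 passes from the three-membered ring to N6, where N6 is its sole neighbour. O2-C3 rises to a double bond, and C3 is then the sole neighbour of O2.

The energies are electronic, in the gas phase; a reaction energy is the difference between the separate, relaxed molecules of the two sides; one set of geometries, optimised at B3LYP-D3(BJ)/def2-SVP, serves both levels. From B3LYP-D3(BJ)/def2-SVP to ωB97M-V/def2-TZVP this step's reaction energy goes from -34.9 kcal/mol to -27.0 kcal/mol, a shift of +7.9 kcal/mol. In this class, with 36 steps counted, the shift has its median at +6.8 kcal/mol; +6.2 kcal/mol to +7.7 kcal/mol holds eight of ten; among those counted, this step lies over that span. As to a further step of the class, the reaction energy at ωB97M-V/def2-TZVP is estimated as the one at B3LYP-D3(BJ)/def2-SVP plus 6.8 kcal/mol, give or take 0.9 kcal/mol (how far that span reaches from its median); such a margin covers the move from one level to the other and says nothing of the error left at the second. This step by the rule: -34.9 kcal/mol plus 6.8 kcal/mol comes to -28.1 kcal/mol; the calculation at ωB97M-V/def2-TZVP has -27.0 kcal/mol; the difference, 1.1 kcal/mol, is outside the margin; taken over unchanged, the value at B3LYP-D3(BJ)/def2-SVP would lie 7.9 kcal/mol from the one at ωB97M-V/def2-TZVP.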